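Bonds to make and break in `c1ccc([C:4](=[O:6])[N-:8][N+:9]#[C:2]c2cccnc2)cc1>>c1ccc(-[c:4]2[o:6][c:2](-c3cccnc3)[n:9][n:8]2)cc1`, by label: C2-O6 is the one to make, no bond breaks outright, and N8-C4, C2-N9 and C4-O6 change order.

The step drawn here, read from left to right, is a ring closure of an N-acyl nitrile imine to a 1,3,4-oxadiazole.

Notes on the reactant, reading along the drawing. A phenyl ring stands on C4, and C4 also carries O6 as a double-bonded carbonyl oxygen. The third neighbour of C4 is N8, which bears the formal negative charge and has no hydrogen. N8 is bonded to N9, which bears the formal positive charge. N9 is triple-bonded to C2. C2 carries a pyridine ring, joined through a ring carbon that has one carbon between it and the ring nitrogen. So the reacting part is an open chain of five atoms: O6, C4, N8, N9, C2. Its two ends, O6 and C2, are four bonds apart along the chain and have no bond to each other. The two formal charges stand on neighbouring nitrogens, and the molecule as a whole is neutral.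

Now the changes, taking a Kekulé drawing of the product for the bond orders. C2-O6 forms and joins the two ends of the chain. C4-O6 drops to a single bond. N8-C4 rises to a double bond. C2-N9 loses its triple bond and stands as a double bond. The nitrogen-nitrogen link stays in place, and so do both links to the outer rings.

The product carries no formal charges and has a new five-membered ring of two carbons, two nitrogens and one oxygen. O6 is now the ring oxygen, bonded to both ring carbons. C4 bears the phenyl ring, and C2 bears the pyridine ring.

Both barriers count from the reactant at its lowest located minimum, at B3LYP-D3(BJ)/def2-SVP, with geometries and harmonic frequencies of that level, as an ideal gas at 298.15 K and 1 atm; in this class one molecule passes through the saddle point. From electronic to Gibbs free energy a barrier adds three changes: zero-point energy, thermal enthalpy, and entropy times minus the temperature. A correction of +0.9 kcal/mol leads from 6.1 kcal/mol in electronic energy to 7.0 kcal/mol in free energy. The entropy term alone comes to +1.9 kcal/mol: a single molecule keeps its translation and nearly all its rotation on the way to the saddle point. In the 97 reactions counted for this class the median correction is +0.8 kcal/mol, four in five from +0.4 kcal/mol to +1.4 kcal/mol; here it lies inside that range. Adding 0.8 kcal/mol to the electronic barrier of each of these reactions gave the one in free energy to within 0.6 kcal/mol in at least four cases in five: the margin to keep. Here: 6.1 kcal/mol plus 0.8 kcal/mol makes 6.9 kcal/mol, against 7.0 kcal/mol computed: 0.1 kcal/mol apart, inside the margin.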